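The reactant `C=[CH:1][C:3](=O)/[C:6](O)=[C:4](\N)O` carries a vinyl group whose inner carbon, C1, is bonded to the carbonyl carbon C3. C3 is bonded in turn to C6, which bears a hydroxyl group and is drawn with a double bond to C4. C4 holds an amino group and a second hydroxyl group.

What has to happen is read from the product `C=[CH:1][C:4](N)(O)[C:6](O)=[C:3]=O`. C3-C1 breaks and C4-C1 forms, so the vinyl group moves from one neighbour of C6 to the other. C6-C4 drops to a single bond, and C6-C3 rises to a double bond. C3 keeps its oxygen and ends as the middle carbon of a ketene. The reacting atoms C1, C3, C6 and C4 form a ring of four atoms at the transition state.

What would one expect from the drawings alone? The forecaster pictured the migrating carbon as partly bonded to both carbons in a bridged arrangement. It reasoned that such a shift should be one coupled motion, so that the two bonds would change together and the path would run in a single stage. The forecaster judged that the product gives up the conjugation of the reactant, so the step should cost energy. From that it inferred that the transition state would come late. The forecaster thought that moving a carbon group across a carbon framework is costly in itself, and it expected the cost of the product to add to the barrier.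

Two conventions come before the numbers. For the energies, what follows is electronic energy at B3LYP-D3(BJ)/def2-SVP in the gas phase wherever nothing else is named, with each barrier counted from the minimum at the reactant end of the path. For the bonds, the bond orders are of Wiberg's kind, in the IAO basis.

Where do the atoms stand at the start of the stretch? The distance from C1 to each of its two partners is the thing to look at: at 1% of the stretch of the path in which the bonds change the electronic energy at B3LYP-D3(BJ)/def2-SVP in the gas phase is 39.2 kcal/mol above the minimum at the reactant end of the path, with C4-C1 at 2.51 Å (bond order 0.03), C3-C1 at 1.54 Å (0.93).

How high is the top? The path itself shows a 62.0 kcal/mol barrier in electronic energy above the minimum at the reactant end of the path at B3LYP-D3(BJ)/def2-SVP in the gas phase, and a single-point energy on the same geometry yields a 63.8 kcal/mol barrier in electronic energy above the minimum at the reactant end of the path at ωB97M-V/def2-TZVP//B3LYP-D3(BJ)/def2-SVP in the gas phase. On the height, the blind forecast of 38.0 kcal/mol for the barrier in electronic energy above the minimum at the reactant end of the path at B3LYP-D3(BJ)/def2-SVP in the gas phase came out 24.0 kcal/mol too low.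

Where on the stretch does that top lie? In the calculation the transition state comes at 51% of the stretch of the path in which the bonds change. The blind forecast that the transition state would be late does not hold: judged by how far the bond changes have come, the transition state is central.

Beyond the top the same two distances are worth a second look: at 74% of the stretch of the path in which the bonds change the electronic energy at B3LYP-D3(BJ)/def2-SVP in the gas phase is 51.4 kcal/mol above the minimum at the reactant end of the path, with C4-C1 at 1.70 Å (bond order 0.80), C3-C1 at 1.99 Å (0.26).

Does the energy profile show anything besides one climb and one descent? As to the shape of the path, the blind forecast that the path would run in one stage holds: the path has a single stage.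

What remains is the sequence of the two bonds to C1. The calculation finds that C4-C1 reaches half of its change at 52% of the stretch of the path in which the bonds change, while C3-C1 reaches half of its change at 56% of that stretch. Concerning that sequence, the blind forecast that the two bonds would change together along the path is left without a verdict here.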